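`COc1cccc([CH2:2][C:7](=[O:5])[N-:6][Br:4])c1`

Let us begin with what the drawing gives us. The reacting end of the left-hand structure is a short chain of atoms. N6 carries the formal negative charge and has two neighbours, Br4 and C7. C7 is a carbonyl carbon: it bears O5 and is joined to C2 as well. C2 is a methylene carbon, with C7 on one side and a benzene ring on the other, and that ring also carries a methoxy group, meta to the side chain. The ring atoms carry no labels in the drawing, and we leave them aside.

Now the whole step, left to right: `COc1cccc([CH2:2][C:7](=[O:5])[N-:6][Br:4])c1>>COc1cccc([CH2:2][N:6]=[C:7]=[O:5])c1.[Br-:4]`. As drawn, from left to right, this step is a Hofmann rearrangement of an N-haloamide anion to an isocyanate and a halide ion.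

We read the two sides against each other, atom by atom. On the right, C2 is bonded to N6 and no longer to C7: C2-C7 breaks and C2-N6 forms, so the methylene carbon has moved from carbon to nitrogen with its ring still attached. N6-Br4 breaks too, and Br4 leaves as a bromide ion, carrying the negative charge. C7 stays bound to both N6 and O5, and C7-N6 rises to a double bond in the drawing on the right. That gives us three drawn bonds that form or break, and one path to walk from left to right.

One convention for the board: what follows is electronic energy at B3LYP-D3(BJ)/ma-def2-SVP (with p functions on hydrogen) in a conductor-like polarizable continuum model of water wherever nothing else is named, with each barrier counted from the minimum at the reactant end of the path; the geometries were optimised in that medium too. Likewise, by bond order is meant the Wiberg bond order in the IAO basis.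

We keep our eyes on C2-N6, C2-C7 and N6-Br4: 3% into the stretch of the path in which the bonds change, the electronic energy at B3LYP-D3(BJ)/ma-def2-SVP (with p functions on hydrogen) in a conductor-like polarizable continuum model of water stands at 5.5 kcal/mol above the minimum at the reactant end of the path; C2-N6 is 2.34 Å long (bond order 0.04), C2-C7 is 1.59 Å long (0.86), N6-Br4 is 2.16 Å long (0.82).

How high is the climb on this path? The calculation puts it at a barrier in electronic energy above the minimum at the reactant end of the path at B3LYP-D3(BJ)/ma-def2-SVP (with p functions on hydrogen) in a conductor-like polarizable continuum model of water that comes to 14.6 kcal/mol. Beside it stands a barrier in electronic energy above the minimum at the reactant end of the path at ωB97M-V/def2-TZVP//B3LYP-D3(BJ)/ma-def2-SVP (with p functions on hydrogen) in a conductor-like polarizable continuum model of water that comes to 19.1 kcal/mol.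

Where does the transition state lie? The transition state comes at 38% of the stretch of the path in which the bonds change. Back to the same three bonds, C2-N6, C2-C7 and N6-Br4: 38% into the stretch of the path in which the bonds change, the electronic energy at B3LYP-D3(BJ)/ma-def2-SVP (with p functions on hydrogen) in a conductor-like polarizable continuum model of water stands at 14.6 kcal/mol above the minimum at the reactant end of the path; C2-N6 is 2.13 Å long (bond order 0.25), C2-C7 is 1.78 Å long (0.53), N6-Br4 is 2.57 Å long (0.31). Looking onward, at 38% of that stretch the path is not yet at its end: the energy there lies 55.5 kcal/mol above the minimum at the product end of the path. The calculation finds a reaction energy in electronic energy between the minima at the two ends of the path at B3LYP-D3(BJ)/ma-def2-SVP (with p functions on hydrogen) in a conductor-like polarizable continuum model of water that comes to -40.9 kcal/mol.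

Do the bonds change together or one after the other? Along the path C2-N6 lags behind N6-Br4.

And where along the stretch does each of the three reach the midpoint of its change? N6-Br4 is half changed at 31% of the stretch of the path in which the bonds change; C2-C7 is half changed at 42% of that stretch; C2-N6 is half changed at 58% of that stretch.

Along the path the bonds change in one stage.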